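Which groups sit on and next to the reacting atoms in `c1cncc(-c2ccc[c:4]([N:2]=[N+:6]=[N-:9])[n:8]2)c1>>c1cncc(-c2ccc[c:4]3[n:2][n:6][n:9][n:8]23)c1`? The step drawn here, read from left to right, is an azide-tetrazole ring closure.

On the left, the ring that takes part is a pyridine with N8 as its nitrogen. C4 stands next to N8 in this ring and bears the azide group, a chain of three nitrogens with N2 on C4, N6 in the middle and N9 at the free end. N6 carries a formal positive charge and N9 a formal negative charge. The other ring neighbour of N8 is a carbon that bears a second pyridine ring, linked through a carbon one atom removed from that ring's nitrogen.

What is new on the right? N8-N9 forms, a bond from the free end of the chain to the ring nitrogen. The right-hand molecule has a five-membered ring made of C4, N2, N6, N9 and N8, four nitrogens and one carbon, and this ring shares C4 and N8 with the six-membered ring. N8 has two neighbours on the left and three on the right, and N9 goes from one neighbour to two.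

What is gone? No bond is drawn as breaking. The two formal charges of the chain are absent from the right-hand structure, which is drawn neutral at every atom. C4-N2, drawn single in the azide, gains double-bond character in the new ring.

The geometries come from B3LYP-D3(BJ)/def2-SVP and stay the same at both levels; reaction energies are differences between the reactant and the product, each at its lowest located minimum; all energies are electronic energies in the gas phase. The reaction energy of this step is 3.2 kcal/mol at B3LYP-D3(BJ)/def2-SVP, -2.7 kcal/mol at ωB97M-V/def2-TZVP; that is a shift of -5.9 kcal/mol; the reaction energy's sign turns between the two levels. For this class (401 counted steps), the median shift is -5.7 kcal/mol and eight of ten fall between -6.2 kcal/mol and -5.1 kcal/mol; this step is among those counted and lies inside that span. For a further step of this class, take 5.7 kcal/mol off its reaction energy at B3LYP-D3(BJ)/def2-SVP to estimate the one at ωB97M-V/def2-TZVP, with a margin of 0.6 kcal/mol, that span's farthest reach from its median; what the margin covers is the shift's spread among the counted steps, not the error of either level. Worked on this step, 3.2 kcal/mol less 5.7 kcal/mol makes -2.5 kcal/mol; the calculation at ωB97M-V/def2-TZVP has -2.7 kcal/mol, 0.2 kcal/mol away, inside the margin.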